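`C[C@H:7]1[CH:4]=[C:5](c2ccc([N+](=O)[O-])cc2)[CH2:8][C:6]1=[O:2]>>C/[CH:7]=[CH:4]/[C:5](c1ccc([N+](=O)[O-])cc1)=[CH2:8].[C-:6]#[O+:2]`

`C[C@H:7]1[CH:4]=[C:5](C=O)[CH2:8][C:6]1=[O:2]>>C/[CH:7]=[CH:4]/[C:5](C=O)=[CH2:8].[C-:6]#[O+:2]`

Read from left to right, both reactions drawn here are of one class: each is a cheletropic loss of carbon monoxide from a cyclic ketone to a diene.

Both reactions start from one ring skeleton. Each reactant is a five-membered cyclic ketone with one carbon-carbon double bond in the ring and a methyl group on its one stereocentre. Going round the ring, the carbonyl carbon C6, double-bonded to O2, is joined to C7, which bears the methyl group and one hydrogen. C7 is joined to C4, C4 is double-bonded to C5, C5 is joined to the methylene carbon C8, and C8 closes the ring back to C6. In both the 4-nitrophenyl member and the formyl member, C7-C6 and C8-C6 break, and no bond forms between atoms that were apart. C6 leaves the ring with O2 as carbon monoxide, whose C6-O2 bond is drawn triple. Across the four remaining ring carbons, C4-C5 drops to a single bond, while C7-C4 and C5-C8 each rise to a double bond. The other product is an open-chain diene with the methyl group on C7, a methylene end at C8 and a trans C7-C4 double bond. The one group that differs stands on C5: in the 4-nitrophenyl member it is a benzene ring carrying a nitro group opposite its point of attachment, and in the formyl member it is an aldehyde group. C5 belongs to neither breaking bond; it is bonded directly to C8, one of the two carbons that part from C6.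

The numbers compared are barriers at B3LYP-D3(BJ)/def2-SVP in the gas phase; either member's barrier starts from the reactant at its lowest located minimum; each structure is optimised at B3LYP-D3(BJ)/def2-SVP, and the harmonic frequencies are computed on it at the same level; gaps of 1.0 kcal/mol or less are left uncalled; the free energies are for 298.15 K, each molecule taken as an ideal gas at 1 atm.

The 4-nitrophenyl member's barrier stands at 52.4 kcal/mol and the formyl member's at 49.6 kcal/mol in electronic energy; between the two lies a gap of 2.8 kcal/mol, the formyl member being the lower.

The 4-nitrophenyl member comes to a barrier of 49.4 kcal/mol in free energy, the formyl member to one of 46.1 kcal/mol: the formyl member has the lower barrier, by 3.3 kcal/mol.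

With the change of the kind of energy the 4-nitrophenyl member's barrier moves by -3.0 kcal/mol and the formyl member's by -3.5 kcal/mol; with its sign, as the formyl member's barrier less the 4-nitrophenyl member's, the gap reads -2.8 kcal/mol and then -3.3 kcal/mol: a move of 0.5 kcal/mol.

Taking the counted pairs of the class together, 320 pairs of 264 reactions, a single barrier moves by a median of 3.0 kcal/mol, the gap of a pair by a median of 0.3 kcal/mol, signs left aside; eight of ten gaps stay within 0.8 kcal/mol; among the 131 pairs with a called gap in electronic energy the order is the same in free energy for 111, the other way round for none and too close to call for 20; this pair is among those counted.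

Should a further pair of this class come up, the gap in free energy is usually found within 0.8 kcal/mol of the gap in electronic energy; a single barrier is another matter: its median move, 3.0 kcal/mol, is at least twice the gap's, 0.3 kcal/mol; how true the harmonic treatment is lies outside these numbers.

Worked on this pair: a move of 0.5 kcal/mol, within the allowance of 0.8 kcal/mol; the order of the two holds, with the formyl member the lower in electronic energy as in free energy.

How often such an estimate holds was counted on some computed cases of the class; for further cases it may hold less often.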